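The forecaster had before it only the drawn structures, the list of bonds that change, the method and the medium; no computed number was available to it. The reactant `CC[N+:6](C)([O-:7])[CH2:4]C` carries a formal positive charge on N6 and a formal negative charge on O7. N6 bears a methyl group, two ethyl groups and O7. In the product `CC[N:6](C)[O:7][CH2:4]C` both atoms are drawn neutral, and the methylene carbon C4 of one ethyl group is attached to O7. Between the two pictures C4-O7 forms and C4-N6 breaks, while N6 and O7 are bonded on both sides. The three reacting atoms therefore make a ring of three at the saddle point.

The forecaster reasoned that a carbon shared by both changing bonds would bridge the two heteroatoms. It expected this carbon to sit roughly equidistant from N6 and O7, with both partial bonds stretched beyond ordinary single bonds. The forecaster argued that the breaking bond should be somewhat the longer of the two because oxygen is the smaller atom. On the barrier, the forecaster reasoned that a primary alkyl carbon should be a poor migrating group, since it could not stabilise the partial positive charge thought to build on it. It also expected the acute angle at the bridging carbon to add to the cost, and the other groups on nitrogen should give no help. A high barrier was therefore expected despite a step that should release energy. The forecaster judged that the tight bridged arrangement would make the transition state central.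

The geometry comes first. The calculation places C4-O7 at 1.94 Å and C4-N6 at 1.90 Å at the transition state. For the electronic description, charges are IAO charges and bond orders are Wiberg bond orders in the IAO basis, at B3LYP-D3(BJ)/def2-SVP on the data set's geometries. The calculation gives a C4-O7 bond order of 0.41 at the transition state and a C4-N6 bond order of 0.42. On how far each bond has come: C4-O7 stands at 39% of its change in bond order, and C4-N6 stands at 54% of its change in bond order. The charges of the three ring atoms come out as C4 with a charge of 0.00 e, N6 with a charge of 0.02 e and O7 with a charge of -0.60 e.

The next question is how high the saddle point stands. For the energies, what follows is electronic energy at B3LYP-D3/TZVP in the gas phase wherever nothing else is named, with each barrier counted from the reactant as the data set optimised it on its own. The energies are the RGD1 data set's own, at B3LYP-D3/TZVP; the set assigned the saddle point to this reaction with a trained classifier and reports no path followed from it at a DFT level; bond orders and charges are ours, at B3LYP-D3(BJ)/def2-SVP on the data set's geometries. The calculation gives a barrier of 58.1 kcal/mol in electronic energy at B3LYP-D3/TZVP in the gas phase (above the reactant as the data set optimised it on its own). The balance between the two sides is a reaction energy of -12.6 kcal/mol in electronic energy at B3LYP-D3/TZVP in the gas phase (between the molecules of the two sides, each as the data set optimised it on its own). For the back reaction the calculation gives a reverse barrier of 70.7 kcal/mol in electronic energy at B3LYP-D3/TZVP in the gas phase (above the product as the data set optimised it on its own).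

The verdicts can now be given item by item. On the forming bond, the blind forecast of 1.95 Å for C4-O7 at the transition state came out 0.01 Å too long, which counts as a hit. On the breaking bond, the forecast of 2.02 Å for C4-N6 came out 0.12 Å too long, which counts as a hit. On the position of the saddle point, the blind forecast that the transition state would be central holds: this is a central transition state. On the height, the blind forecast of 46.0 kcal/mol for the barrier in electronic energy at B3LYP-D3/TZVP in the gas phase (above the reactant as the data set optimised it on its own) came out 12.1 kcal/mol too low.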